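Seeing these structures, the forecaster thought of the aldehyde carbon as the electrophilic end. Let us write the step on the board: `Br/[CH:7]=[CH:2]/[CH:9]=[CH2:5].Fc1cc(F)cc(C[CH:4]=[O:1])c1>>Fc1cc(F)cc(C[C@@H:4]2[CH2:5][CH:9]=[CH:2][C@@H:7](Br)[O:1]2)c1`. As drawn, from left to right, this step is a hetero-Diels-Alder reaction of a diene with a heterodienophile. Here partner A is `[CH2:5]=[CH:9]/[CH:2]=[CH:7]/Br`, which bears C2, C5, C7 and C9, and partner B is `[O:1]=[CH:4]Cc1cc(F)cc(F)c1`, which bears O1 and C4.

On the drawing, C5 is the unsubstituted methylene end of partner A and C7 is the carbon bearing bromine. C4 and O1 are the aldehyde carbon and its oxygen, and C4 also carries the difluorobenzyl group. Two bonds form, C5-C4 and C7-O1, and a six-membered ring closes. C9-C2 rises to a double bond, while C5-C9, C2-C7 and C4-O1 each drop to a single bond.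

Now we retrace what the forecaster reasoned from that drawing. The forecaster reasoned that C5 would be the nucleophilic end of partner A. It argued that lone-pair donation from bromine would push electron density toward the far end of the chain. It thought that the inductive pull of bromine would make C7 the poorer nucleophile. The forecaster concluded that C5-C4 would be well advanced at the transition state. It expected C7-O1 to stay long because a carbonyl oxygen should be a weak nucleophile and C7 would carry bromine. The forecaster concluded that the transition state would be central, with one bond partly formed and the other barely started. For the barrier, the forecaster reasoned that nothing would activate the aldehyde, neither a Lewis acid nor a strongly withdrawing substituent. It expected the benzyl group to be only weakly withdrawing and the bromine to do little for the donor strength of the diene. The forecaster inferred its barrier from these points.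

Now we turn to the calculated saddle point, which has a single imaginary frequency of 575i cm-1. At the new carbon-carbon bond the optimised structure has a C5-C4 distance of 2.00 Å at the transition state. The forecast of 2.05 Å for C5-C4 proved 0.05 Å too long, which counts as a hit. At the new carbon-oxygen bond we find a C7-O1 distance of 2.07 Å. The forecast of 2.50 Å for C7-O1 proved 0.43 Å too long. For scale, the path ends with a C5-C4 distance of 1.53 Å at the product end of the path and a C7-O1 distance of 1.36 Å.

Lengths are one measure, and we want a second one. Bond orders are Wiberg bond orders in the IAO basis and charges are IAO charges, at B3LYP-D3(BJ)/def2-SVP. The chain of partner A carries a C9-C2 bond order of 1.43 at the transition state, a C5-C9 bond order of 1.39 and a C2-C7 bond order of 1.44. In partner B the calculation has a C4-O1 bond order of 1.43. At the two forming bonds, C5-C4 stands at 50% of its change in bond order, and C7-O1 stands at 30% of its change in bond order. The two forming bonds have made 40% of their change in bond order on average. As for the place of the saddle point on the path, the blind forecast that the transition state would be central holds: the transition state is central.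

Next comes the energy, so we fix our terms on the board. The setting, unless another is named: electronic energy, ωB97M-V/def2-TZVP//B3LYP-D3(BJ)/def2-SVP, the gas phase, with a barrier measured from the separated molecules. The path computed for this step runs through the exo saddle point, though the endo one is lower in energy. Across the whole step the calculation gives a reaction energy of -35.0 kcal/mol between the separate, relaxed molecules of the two sides, in electronic energy at ωB97M-V/def2-TZVP//B3LYP-D3(BJ)/def2-SVP in the gas phase. We look at the frontier orbitals of the two partners. The gap from the HOMO of partner A to the LUMO of partner B at B3LYP-D3(BJ)/def2-SVP, 5.4 eV, is smaller than the gap from the HOMO of partner B to the LUMO of partner A at B3LYP-D3(BJ)/def2-SVP, 5.7 eV. Then we take the saddle point apart into its two pieces. The electronic distortion energy of partner B at B3LYP-D3(BJ)/def2-SVP in the gas phase, 16.0 kcal/mol, is smaller than that of partner A, 26.0 kcal/mol. Between the partners we have an electronic interaction energy of -24.5 kcal/mol between the two distorted partners at the transition state at B3LYP-D3(BJ)/def2-SVP in the gas phase.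

The climb itself comes in two values. One is a barrier of 17.4 kcal/mol above the separated molecules, in electronic energy at B3LYP-D3(BJ)/def2-SVP in the gas phase. The other is a barrier of 23.1 kcal/mol above the separated molecules, in electronic energy at ωB97M-V/def2-TZVP//B3LYP-D3(BJ)/def2-SVP in the gas phase. The blind forecast of 27.0 kcal/mol for the barrier in electronic energy above the separated molecules at ωB97M-V/def2-TZVP//B3LYP-D3(BJ)/def2-SVP in the gas phase proved 3.9 kcal/mol too high.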